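Notes to self, ring closure of `N/[CH:6]=[C:8](O)\[CH:7]=[CH:9]/O` to `N[CH:6]1[CH:9](O)[CH:7]=[C:8]1O`.

The bonds change inside a ring of four carbons: C6, C8, C7, C9. In the reactant these four make an open chain, C6 double-bonded to C8, C8 single-bonded to C7, C7 double-bonded to C9. The two chain termini, C6 and C9, are not bonded to each other. In the product they are, so a four-membered ring closes.

Bookkeeping from the drawings. C9-C6 forms. C8-C6 drops to a single bond. C8-C7 rises to a double bond. C9-C7 drops to a single bond. One new sigma bond, and the double bond of the product sits between the two middle carbons.

Substituents: C6 carries the amino group, C8 a hydroxyl group, C9 the other hydroxyl group, C7 only hydrogen. Both termini that must meet bear a heteroatom.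

The open questions. How close are C6 and C9 at the saddle point? How much of the new bond is there? Have the three bonds of the chain evened out? Do the two termini differ in charge?

Distance: the optimised saddle point has a C9-C6 distance of 2.34 Å at the transition state.

For what comes next, by bond order is meant the Wiberg bond order in the IAO basis, by charge the IAO charge, at B3LYP-D3(BJ)/def2-SVP on the data set's geometries. The calculation gives a C9-C6 bond order of 0.44 at the transition state, and C9-C6 has made 43% of its change in bond order. Around the rest of the ring the calculation gives a C8-C6 bond order of 1.26, a C8-C7 bond order of 1.47 and a C9-C7 bond order of 1.32. Does the saddle point look like the open chain or like the ring? By the calculation, this is a central transition state.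

Charges on the two termini: the calculation puts -0.10 e on C6 at the transition state and 0.05 e on C9.

Now the energies, with the convention noted once: energies are given in electronic energy at B3LYP-D3/TZVP in the gas phase, unless something else is named, and a barrier is counted from the reactant as the data set optimised it on its own. The saddle point and the energies, at B3LYP-D3/TZVP, come from the RGD1 data set, which assigned the saddle point to this reaction with a trained classifier and reports no path followed from it at a DFT level; ours, on the data set's geometries, are the bond orders and charges, at B3LYP-D3(BJ)/def2-SVP.

How high is the climb for closing the ring? The calculation gives a barrier of 52.1 kcal/mol in electronic energy at B3LYP-D3/TZVP in the gas phase (above the reactant as the data set optimised it on its own).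

How do the open chain and the ring compare? The calculation gives a reaction energy in electronic energy at B3LYP-D3/TZVP in the gas phase (between the molecules of the two sides, each as the data set optimised it on its own) that comes to 9.0 kcal/mol.

And for opening the ring again, the calculation gives a reverse barrier of 43.1 kcal/mol in electronic energy at B3LYP-D3/TZVP in the gas phase (above the product as the data set optimised it on its own).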